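The bonds to be made and broken are those between the labelled atoms of `C/C(C(F)F)=[C:5]1/[CH2:9][C:7](=O)[O:3]1>>CC(C(F)F)=[C:5]=[CH2:9].O=[C:7]=[O:3]`. As drawn, from left to right, this step is a loss of carbon dioxide from a 4-alkylidene beta-lactone to an allene. The reactant is a four-membered lactone whose ring runs from O3 through C5, C9 and C7 back to O3. C7 is the carbonyl carbon, double-bonded to an oxygen outside the ring and singly bonded to O3 and C9. C9 is a methylene carbon between C5 and C7, carrying two hydrogens. C5 bears O3 and C9 and is double-bonded outside the ring to a carbon that carries a methyl group and a difluoromethyl group. Two bonds break: C9-C7 and O3-C5. C9-C5 rises to a double bond, which makes C9 the methylene end of the allene and C5 its central carbon, double-bonded on both sides. C7-O3 rises to a double bond, and C7, joined to its two oxygens alone, leaves as carbon dioxide. The barriers told here are electronic energies, all at B3LYP-D3(BJ)/def2-SVP; the structures are the gas-phase ones throughout, and a solvent model is laid on them in single-point calculations; every barrier is taken from the reactant at its lowest located minimum. This step's barrier stands at 49.6 kcal/mol in the gas phase and at 47.1 kcal/mol in a conductor-like polarizable continuum model of acetonitrile, and the shift is -2.5 kcal/mol. Looking at all 60 counted steps of this class, the same change of medium shifts the barrier by -2.1 kcal/mol in the median, and by -3.6 kcal/mol to -0.5 kcal/mol in eight of ten; this step, itself counted, lies within that span. Should a further step of the class come up, to get the barrier in the conductor-like model of acetonitrile, take 2.1 kcal/mol off the one in the gas phase; the margin that goes with the estimate is 1.6 kcal/mol, the span's greatest distance from the median; no error of a continuum model is in that margin, only the spread of the shift; with 1.6 kcal/mol of margin on 2.1 kcal/mol, eight cases of ten share the sign of the shift, while its size runs from -3.6 kcal/mol to -0.5 kcal/mol. For the step at hand, 49.6 kcal/mol less 2.1 kcal/mol gives 47.5 kcal/mol, while the conductor-like model of acetonitrile gives 47.1 kcal/mol, so that 0.4 kcal/mol lies between the two, inside the margin; without the 2.1 kcal/mol of the rule the gap is 2.5 kcal/mol.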